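Take `COC(=O)[C@H]1[C@H](C(F)(F)F)[C@@H:9]2[C:3](=O)[O:8][C@H:5]1[CH:7]=[CH:6]2>>O=[C:3]=[O:8].COC(=O)[C@H]1[C@H](C(F)(F)F)[CH:9]=[CH:6][CH:7]=[CH:5]1` and ask which bonds have to be made and broken: C9-C3 and C5-O8 break, and you will find no new link between atoms that were apart. As drawn, from left to right, this step is a retro-Diels-Alder loss of carbon dioxide from the bicyclic adduct of a 2-pyrone and an alkene.

What are you looking at on the left? The reactant is a bicycle: two bridgehead carbons joined by three bridges of two atoms each. The bridgeheads are C9 and C5, and each of them carries one hydrogen. One bridge is the carbonyl carbon C3 with the ring oxygen O8; C3 is bonded to C9, and O8 is bonded to C5. C3 bears no hydrogen, and its other oxygen is the carbonyl oxygen. The second bridge is the double bond between C6 and C7, with C6 on C9 and C7 on C5. The third bridge is a pair of unlabelled carbons, each with one hydrogen. The one on C9 bears the trifluoromethyl group, and the one on C5 bears the methyl ester group.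

And on the right? You get two molecules. The small one is carbon dioxide, made of C3, O8 and the carbonyl oxygen, and O8-C3 rises to a double bond. The large one is a ring of six carbons with two double bonds. Where do those double bonds lie? C9-C6 rises to a double bond, C7-C5 rises to a double bond, and C6-C7 drops to a single bond.

One set of geometries, optimised at B3LYP-D3(BJ)/def2-SVP, serves both levels; the energies are electronic, in the gas phase; reaction energies are differences between the separate, relaxed molecules of the two sides. This step's reaction energy is -3.5 kcal/mol at B3LYP-D3(BJ)/def2-SVP and -10.4 kcal/mol at B3LYP-D3(BJ)/def2-TZVP; the shift is -6.9 kcal/mol. Among the 384 steps counted for this class, the shift has a median of -6.7 kcal/mol, eight of ten from -7.5 kcal/mol to -6.2 kcal/mol; this step is among those counted and lies inside that span. For a further step in this class, take 6.7 kcal/mol off the value at B3LYP-D3(BJ)/def2-SVP, and the result estimates that step's reaction energy at B3LYP-D3(BJ)/def2-TZVP, give or take 0.8 kcal/mol, that span's farthest reach from its median; the margin tells how well the one level can stand in for the other in this class, not how accurate either is. This step by the rule: -3.5 kcal/mol less 6.7 kcal/mol comes to -10.2 kcal/mol; the calculation at B3LYP-D3(BJ)/def2-TZVP has -10.4 kcal/mol, a gap of 0.2 kcal/mol, inside the margin.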